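Nothing here gets believed before it has been looked at, so the drawing comes before any number. Take `Clc1ccc([N:3]=[C:5]=[N:8]c2ccc(Cl)cc2)cc1.[O:10]=[CH:1][OH:7]>>Clc1ccc([NH:3]/[C:5](=[N:8]/c2ccc(Cl)cc2)[O:10][CH:1]=[O:7])cc1`. C5 stands between N3 and N8, double-bonded to each, and carries no group of its own. N3 and N8 each bear a 4-chlorophenyl group. The second molecule, `[O:10]=[CH:1][OH:7]`, is the same in every member: C1 bears one hydrogen, O10 is double-bonded to C1, and O7 holds H7. In the drawn product, the former H7 sits on N3 and O10 is tied to C5. N3-H7 and C5-O10 form and O7-H7 breaks in the same step. N3-C5 drops to a single bond, O10-C1 drops to a single bond, and C1-O7 rises to a double bond.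

What differs from member to member? Only the group on N3, and the same group stands on N8. In `Brc1ccc(N=C=Nc2ccc(Br)cc2)cc1` it is the 4-bromophenyl group, with bromine in place of chlorine on the ring carbon opposite the one bound to nitrogen. These two members belong together: one halogen on each ring, three ring bonds from the carbon bound to nitrogen. In `Fc1cc(F)cc(N=C=Nc2cc(F)cc(F)c2)c1` it is the 3,5-difluorophenyl group, with two fluorines on each ring, each two ring bonds from that carbon. In `Clc1ccccc1N=C=Nc1ccccc1Cl` it is the 2-chlorophenyl group, with the chlorine on the ring carbon directly next to the one bound to nitrogen. The series thus has three placements of halogen.

What has to be known now? How high the barrier stands in each member, whether the placement of the halogen shows up in it, and what else changes along with it. Unless something else is named, an energy here is an electronic energy at ωB97M-V/def2-TZVP on geometries from B3LYP-D3(BJ)/def2-SVP in the gas phase and a barrier is counted from the separated molecules. How high, then, is each climb? In rising order of the barrier in electronic energy above the separated molecules at ωB97M-V/def2-TZVP//B3LYP-D3(BJ)/def2-SVP in the gas phase: the 4-chlorophenyl member, 8.9 kcal/mol, and the 3,5-difluorophenyl member, 9.0 kcal/mol, and the 4-bromophenyl member, 9.0 kcal/mol, about the same; the 2-chlorophenyl member, 10.9 kcal/mol. How wide is the whole spread? The calculation finds a range of 2.0 kcal/mol between the lowest and the highest value of the barrier in electronic energy above the separated molecules at ωB97M-V/def2-TZVP//B3LYP-D3(BJ)/def2-SVP in the gas phase in the series. A careful reader wants a second number from another method, and beside it stands a range of 2.6 kcal/mol between the lowest and the highest value of the barrier in electronic energy above the separated molecules at B3LYP-D3(BJ)/def2-SVP in the gas phase in the series. Two of the values behind that second number are a barrier for the 4-chlorophenyl member of 1.7 kcal/mol in electronic energy above the separated molecules at B3LYP-D3(BJ)/def2-SVP in the gas phase and a barrier for the 2-chlorophenyl member of 4.3 kcal/mol in electronic energy above the separated molecules at B3LYP-D3(BJ)/def2-SVP in the gas phase.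

Does the reaction energy change from member to member along with the barrier? In rising order of the reaction energy in electronic energy between the separate, relaxed molecules of the two sides at ωB97M-V/def2-TZVP//B3LYP-D3(BJ)/def2-SVP in the gas phase: the 2-chlorophenyl member, -17.1 kcal/mol, and the 3,5-difluorophenyl member, -17.1 kcal/mol, about the same; the 4-bromophenyl member, -15.8 kcal/mol, and the 4-chlorophenyl member, -15.6 kcal/mol, about the same.

The energies leave the structures of the saddle points open. By bond order is meant the Wiberg bond order in the IAO basis, at B3LYP-D3(BJ)/def2-SVP. Where on the path do these saddle points stand? In the calculation, the transition state is central in all four members. How close has O10 come to C5 in each? The optimised structures have a C5-O10 distance of 2.09 Å at the transition state of the 4-chlorophenyl member and a C5-O10 distance of 2.08 Å at the transition state of the 4-bromophenyl member. The remaining two have a C5-O10 distance of 2.03 Å at the transition state of the 3,5-difluorophenyl member and a C5-O10 distance of 2.00 Å at the transition state of the 2-chlorophenyl member.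

Distances alone are a weak witness, so the bond orders have to be asked as well. C5-O10 stands at 26% of its change in bond order at the transition state of the 4-chlorophenyl member, and C5-O10 stands at 26% of its change in bond order at the transition state of the 4-bromophenyl member. C5-O10 stands at 29% of its change in bond order at the transition state of the 3,5-difluorophenyl member, and C5-O10 stands at 31% of its change in bond order at the transition state of the 2-chlorophenyl member.

What about the hydrogen in transit? For the halogen opposite the nitrogen, at the transition state of the 4-chlorophenyl member, N3-H7 is further along than C5-O10, and O7-H7 and N3-H7 are about equally far along at the transition state of the 4-chlorophenyl member. With two fluorines on each ring, N3-H7 and O7-H7 are about equally far along at the transition state of the 3,5-difluorophenyl member. The chlorine next to the carbon bound to nitrogen remains to be checked. That saddle point has an N3-H7 distance of 1.26 Å at the transition state of the 2-chlorophenyl member and an O7-H7 distance of 1.24 Å. In the bond orders, at the transition state of the 2-chlorophenyl member, N3-H7 and O7-H7 are about equally far along.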